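How far along its path does the saddle point of this step lie, and where does it stand among the steps of its class?

At the reactant end of the path, before any bond has started to change, two separate molecules face each other, and the step as drawn is `C[C:5]#[N+:4][CH2-:6].C[C:2]#[C:1]C1CCCC1>>C[C:5]1=[N:4][CH2:6][C:1](C2CCCC2)=[C:2]1C`. As drawn, from left to right, this step is a 1,3-dipolar cycloaddition of a nitrile ylide to an alkyne.

The nitrile ylide is `[CH2-:6][N+:4]#[C:5]C`. Its reacting chain runs through three atoms: C5, N4 and C6. C5 carries a methyl group and is joined to N4 by a triple bond as drawn. N4 carries the formal positive charge and has no substituent of its own; its other neighbour is C6. C6 is a methylene end with two hydrogens, and it carries the formal negative charge.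

The alkyne is `C[C:2]#[C:1]C1CCCC1`. Its triple bond joins C1 and C2, and each of these two carbons carries one carbon group. C2 bears a methyl group. C1 bears a cyclopentyl group, attached through a ring carbon. Neither alkyne carbon has a hydrogen.

Two bonds form in this step, and the drawing shows none that breaks. C5-C2 forms between the two methyl-bearing carbons. C6-C1 forms between the methylene end and the carbon that bears the cyclopentyl group. C5-C2 and C6-C1 form in the same step, and each end of the ylide takes one end of the alkyne. No hydrogen moves: C6 is still a methylene group in the product, now standing between N4 and C1.

The product is `C[C:5]1=[N:4][CH2:6][C:1](C2CCCC2)=[C:2]1C`. Its new ring holds five atoms, four carbons and one nitrogen. Going round that ring from the nitrogen, the atoms are N4, C6, C1, C2 and C5. The groups stay where they stood: C5 and C2 each carry their methyl group, and C1 carries the cyclopentyl group. C2-C1, a triple bond in the alkyne, is a double bond in the product. The product is neutral at every atom as drawn, with a double bond between C5 and N4 and a double bond between C1 and C2.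

Counted from the complex of the two partners, the energies are electronic, at B3LYP-D3(BJ)/def2-SVP in the gas phase; how far a bond has come is measured by the share made of its change in Wiberg bond order from end to end of the path. The step has a barrier of 12.7 kcal/mol and a reaction energy of -84.9 kcal/mol. At the saddle point C5-C2 measures 2.47 Å (bond order 0.19) and C6-C1 measures 2.49 Å (bond order 0.20). 19%: so far, on the mean, the two forming bonds have come at the saddle point; over 207 steps of the class, computed alike, the median is 19%, and the middle eight tenths run from 16% to 20%: this step lies at that median. Of these steps the half with a reaction energy of -86.8 kcal/mol or under has its saddle points at a median of 18%, the other half at 19%: within a point of each other: in this class the two halves do not part; this step is of the less downhill half. Three classes, computed alike and ordered by their median reaction energies, each with that median and, behind it, the median of how far the bonds have come at its saddle points: this step's own class, 207 steps: -86.8 kcal/mol, 19%; 101 steps of the kind a ring closure of an N-acyl nitrile imine to a 1,3,4-oxadiazole: -31.7 kcal/mol, 16%; 35 steps of the kind a 1,3-dipolar cycloaddition of a nitrone to a carbonyl group: -6.6 kcal/mol, 47%. A next step of this step's class has 3 points to allow for around the class's median: eight of ten or more of its steps keep within that. At the more reliable ωB97M-V/def2-TZVP the median reaction energy for the ring closure of an N-acyl nitrile imine to a 1,3,4-oxadiazole would be about -41 kcal/mol in place of -31.7 kcal/mol.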